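`COC(OC)[C@@H:4]1[C:5](=O)[CH:7]=[C:9]1Cl`

A: On the four-membered ring, C4 carries a dimethoxymethyl group, C5 is the carbonyl carbon and C9 carries the chlorine, while C7 bears a hydrogen. The step as drawn is `COC(OC)[C@@H:4]1[C:5](=O)[CH:7]=[C:9]1Cl>>COC(OC)/[CH:4]=[C:9](\Cl)[CH:7]=[C:5]=O`.

B: Which bonds change?

A: C5-C4 breaks. C9-C4 rises to a double bond, C5-C7 rises to a double bond, and C7-C9 drops to a single bond. As drawn, from left to right, this step is an electrocyclic ring opening of a cyclobutenone to a vinylketene.

B: How high would one expect the barrier to be, going by the structures?

A: The forecaster reasoned that neither substituent would help much. It expected the chlorine on C9 to give weak stabilization and the acetal group on C4 to contribute hardly anything. It therefore expected a barrier in the range of an unactivated cyclobutenone.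

B: And the energy of the product?

A: The forecaster reasoned that losing the ring and gaining a conjugated vinylketene would be set against giving up the ketone for a ketene cumulene, and that the two sides would be close to even. It expected the vinylketene to lie below the cyclobutenone in electronic energy.

B: Now the calculation.

A: Throughout, the level is ωB97M-V/def2-TZVP//B3LYP-D3(BJ)/def2-SVP in the gas phase and the energies are given in electronic energy, unless something else is named; a barrier is counted from the reactant at its lowest located minimum. The saddle point of this ring opening stands at a 26.2 kcal/mol barrier in electronic energy above the reactant at its lowest located minimum at ωB97M-V/def2-TZVP//B3LYP-D3(BJ)/def2-SVP in the gas phase. The blind forecast of 28.0 kcal/mol for the barrier in electronic energy above the reactant at its lowest located minimum at ωB97M-V/def2-TZVP//B3LYP-D3(BJ)/def2-SVP in the gas phase came out 1.8 kcal/mol too high, which counts as a hit.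

B: That is the bare electronic figure. What is the next rung?

A: Next comes a 24.3 kcal/mol barrier in electronic energy with zero-point energy above the reactant at its lowest located minimum at ωB97M-V/def2-TZVP//B3LYP-D3(BJ)/def2-SVP in the gas phase.

B: And what is the enthalpy of activation, strictly?

A: It is the heat taken up at constant pressure in going from the reactant to the saddle point, with thermal motion included. The calculation has a 24.4 kcal/mol barrier in enthalpy above the reactant at its lowest located minimum at ωB97M-V/def2-TZVP//B3LYP-D3(BJ)/def2-SVP in the gas phase.

B: Free energy?

A: The harmonic treatment brings a 24.1 kcal/mol barrier in free energy (harmonic, 1 atm) above the reactant at its lowest located minimum at ωB97M-V/def2-TZVP//B3LYP-D3(BJ)/def2-SVP in the gas phase. Grimme's handling of the low modes brings a 24.3 kcal/mol barrier in free energy (low modes after Grimme, 1 atm) above the reactant at its lowest located minimum at ωB97M-V/def2-TZVP//B3LYP-D3(BJ)/def2-SVP in the gas phase.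

B: And the other standard state?

A: There the harmonic treatment carries a 24.1 kcal/mol barrier in free energy (harmonic, 1 M) above the reactant at its lowest located minimum at ωB97M-V/def2-TZVP//B3LYP-D3(BJ)/def2-SVP in the gas phase. Beside it stands a 24.3 kcal/mol barrier in free energy (low modes after Grimme, 1 M) above the reactant at its lowest located minimum at ωB97M-V/def2-TZVP//B3LYP-D3(BJ)/def2-SVP in the gas phase.

B: Where does the step lead?

A: The step comes with a reaction energy in electronic energy between the minima at the two ends of the path at ωB97M-V/def2-TZVP//B3LYP-D3(BJ)/def2-SVP in the gas phase that comes to 3.3 kcal/mol. A second value is a reaction energy in electronic energy between the minima at the two ends of the path at B3LYP-D3(BJ)/def2-SVP in the gas phase that comes to 2.9 kcal/mol. A third value is a reaction energy in electronic energy between the separate, relaxed molecules of the two sides at ωB97M-V/def2-TZVP//B3LYP-D3(BJ)/def2-SVP in the gas phase that comes to 0.7 kcal/mol. The blind forecast of -4.0 kcal/mol for the reaction energy in electronic energy between the separate, relaxed molecules of the two sides at ωB97M-V/def2-TZVP//B3LYP-D3(BJ)/def2-SVP in the gas phase came out 4.7 kcal/mol too low.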